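How high is the barrier of the step below, and how far does its value depend on the level of theory? The step is `CC(=O)/[CH:1]=[CH:4]/[CH:6]=[CH2:9].CCC[CH:7]=[O:5]>>CCC[C@H:7]1[C@H:1](C(C)=O)[CH:4]=[CH:6][CH2:9][O:5]1`. C1 carries the acetyl group and stands at one end of the conjugated chain C1, C4, C6, C9, whose other end, C9, is a methylene end. C7 is the aldehyde carbon of the partner; it carries the propyl chain and is double-bonded to O5. C1-C7 and C9-O5 form, so a ring of six atoms closes. C4-C6 rises to a double bond, while C1-C4, C6-C9 and C7-O5 each drop to a single bond. As drawn, from left to right, this step is a hetero-Diels-Alder reaction of a diene with a heterodienophile.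

The forecaster judged this a poorly matched pairing. It reasoned that the acetyl group would make the diene a weak donor, and that the aldehyde carbonyl would be a poor donor and a weak acceptor. It also expected the loss of conjugation between the acetyl group and the diene to add cost on the way to the transition state. These costs should come on top of the intrinsic barrier of an uncatalysed carbonyl reaction. For the energy of the whole step, the forecaster reasoned that two pi bonds would be traded for two sigma bonds, one carbon-carbon and one carbon-oxygen. It expected the carbon-oxygen exchange to pay less than in an all-carbon case, given a strong carbonyl pi bond. It also expected the product to forfeit the conjugation of the acetyl group with the diene, and it concluded that the step would still release energy.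

Unless something else is named, barriers are counted from the separated molecules and given in electronic energy, in the gas phase, at ωB97M-V/def2-TZVP//B3LYP-D3(BJ)/def2-SVP. This step's numbers are for its exo transition state. The calculation arrives at a barrier of 26.4 kcal/mol above the separated molecules, in electronic energy at ωB97M-V/def2-TZVP//B3LYP-D3(BJ)/def2-SVP in the gas phase. The blind forecast of 33.0 kcal/mol for the barrier in electronic energy above the separated molecules at ωB97M-V/def2-TZVP//B3LYP-D3(BJ)/def2-SVP in the gas phase proved 6.6 kcal/mol too high.

Now the level of theory. One set of structures, the saddle point and the minima on both sides as optimised at B3LYP-D3(BJ)/def2-SVP, gives a barrier in electronic energy above the separated molecules in the gas phase of 21.5 kcal/mol at B3LYP-D3(BJ)/def2-SVP, 20.7 kcal/mol at B3LYP-D3(BJ)/6-31G(d), 24.7 kcal/mol at M06-2X/6-311+G(d,p), 25.3 kcal/mol at ωB97X-D/def2-SVP and 26.4 kcal/mol at ωB97M-V/def2-TZVP. Each of the other levels can be held against the one that produced the geometries. Taking them in turn, with B3LYP-D3(BJ)/def2-SVP as the reference, B3LYP-D3(BJ)/6-31G(d)//B3LYP-D3(BJ)/def2-SVP moves the barrier, counted from the separated molecules, by no more than 0.8 kcal/mol, in electronic energy in the gas phase: the two values count as about the same. Next, with B3LYP-D3(BJ)/def2-SVP as the reference, M06-2X/6-311+G(d,p)//B3LYP-D3(BJ)/def2-SVP gives a barrier, counted from the separated molecules, that is 3.2 kcal/mol higher, in electronic energy in the gas phase. Finally, with B3LYP-D3(BJ)/def2-SVP as the reference, ωB97X-D/def2-SVP//B3LYP-D3(BJ)/def2-SVP gives a barrier, counted from the separated molecules, that is 3.8 kcal/mol higher, in electronic energy in the gas phase.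

What remains is where the step leads. The step has a -22.5 kcal/mol reaction energy between the separate, relaxed molecules of the two sides, in electronic energy at ωB97M-V/def2-TZVP//B3LYP-D3(BJ)/def2-SVP in the gas phase. The blind forecast of -17.0 kcal/mol for the reaction energy in electronic energy between the separate, relaxed molecules of the two sides at ωB97M-V/def2-TZVP//B3LYP-D3(BJ)/def2-SVP in the gas phase proved 5.5 kcal/mol too high. The path has a -20.2 kcal/mol reaction energy between the minima at the two ends of the path, in electronic energy at ωB97M-V/def2-TZVP//B3LYP-D3(BJ)/def2-SVP in the gas phase. It also has a -15.4 kcal/mol reaction energy between the minima at the two ends of the path, in electronic energy at B3LYP-D3(BJ)/def2-SVP in the gas phase.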